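The forecaster could see the drawn structures, the list of bonds that change, and the method to be used; it saw no geometry of the saddle point and no energy. The reactants are `C[C:5]1(C)O[C:9]1(N)[OH:7]` and `[NH:4]=[CH2:3]`, and the single product is `C[C:5](C)(O[C:9](N)=[O:7])[CH2:3][NH2:4]`. Reading the drawings side by side, C5-C3 forms and N4-H7 forms, while C5-C9 breaks and O7-H7 breaks. C5 and C9 sit with an oxygen in a three-membered ring in the reactant, and that ring is gone in the product. C5 carries two methyl groups; C9 carries an amino group and the hydroxyl group O7-H7. The six reacting atoms make a six-membered ring at the transition state.

The forecaster reasoned that opening the small ring and making a carbonyl group at C9 should release a great deal of energy, and it expected this to bring the barrier down. Against that, the forecaster argued that C5 would have to carry some negative character while it reaches for C3, and that its two methyl groups should get in the imine's way. The forecaster thought the amino group and the ring oxygen on C9 would help the carbon-carbon bond to give. It reasoned that a carbon-carbon bond and an oxygen-hydrogen bond would have to be broken at once, and it guessed its barrier from that balance. For the geometry, the forecaster pictured C5-C9 as considerably stretched but not severed, and it expected the hydrogen to sit roughly between its two partners. The forecaster judged that the energy release would be offset by the amount of bond reshuffling, so it expected a central transition state.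

Now to what the calculation gives for the geometry. The saddle point shows 2.60 Å for C5-C3 and 1.08 Å for N4-H7 and 1.71 Å for C5-C9 and 1.57 Å for O7-H7 at the transition state. For what follows, the charges are IAO charges and the bond orders are of Wiberg's kind, in the IAO basis, at B3LYP-D3(BJ)/def2-SVP on the data set's geometries. On the hydrogen and its two partners: O7-H7 stands at 78% of its change in bond order at the transition state, and N4-H7 stands at 75% of its change in bond order. On the two bonds at C5: C5-C9 stands at 36% of its change in bond order, and C5-C3 stands at 20% of its change in bond order. Over all four, on average the four forming and breaking bonds stand at 52% of their change in bond order. The calculation also gives a synchronicity of 0.69 at the transition state.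

For the energies a convention is needed: barriers are counted from the separate reactants, each as the data set optimised it on its own; unless something else is named they are given in electronic energy, in the gas phase, at B3LYP-D3/TZVP. The energies are the RGD1 data set's own, at B3LYP-D3/TZVP; the set assigned the saddle point to this reaction with a trained classifier and reports no path followed from it at a DFT level; bond orders and charges are ours, at B3LYP-D3(BJ)/def2-SVP on the data set's geometries. The calculation gives a barrier in electronic energy at B3LYP-D3/TZVP in the gas phase (above the separate reactants, each as the data set optimised it on its own) that comes to 22.4 kcal/mol. For the whole step it gives a -62.0 kcal/mol reaction energy in electronic energy at B3LYP-D3/TZVP in the gas phase (between the molecules of the two sides, each as the data set optimised it on its own). The way back faces an 84.4 kcal/mol reverse barrier in electronic energy at B3LYP-D3/TZVP in the gas phase (above the product as the data set optimised it on its own).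

That leaves the verdicts, item by item. On the barrier: the blind forecast of 30.0 kcal/mol for the barrier in electronic energy at B3LYP-D3/TZVP in the gas phase (above the separate reactants, each as the data set optimised it on its own) lies 7.6 kcal/mol over the calculated value. On the ring bond: the blind forecast of 2.05 Å for C5-C9 at the transition state is 0.34 Å longer than the calculated value. On the new bond to hydrogen: the forecast of 1.35 Å for N4-H7 is 0.27 Å longer than the calculated value. On the position of the saddle point: the blind forecast that the transition state would be central holds: this is a central transition state.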